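`C1CC1C[CH2:4][N+:1]#[C-:2]`

Two bonds matter here: C4-C2 has to form and C4-N1 has to break. Look at the left side the way a synthetic chemist does. In `C1CC1C[CH2:4][N+:1]#[C-:2]`, the methylene carbon C4 holds N1, N1 carries the formal plus charge, and the end atom C2 carries the formal minus charge. On the right side, in `C1CC1C[CH2:4][C:2]#[N:1]`, C4 holds C2, C2 has a triple bond to N1, and the formal charges are gone. The atoms are the same on both sides; the methylene carbon has simply changed its point of attachment on that two-atom unit. The rest of the molecule is a second methylene and a three-membered carbon ring, drawn alike on both sides. The step drawn here, read from left to right, is a rearrangement of an isocyanide to a nitrile.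

The saddle point and the minima on both sides were optimised at B3LYP-D3(BJ)/def2-SVP in gas phase. Every other level I read here is a single point on those geometries. Two things are open for me. How high is the barrier to this step? And how far does that figure differ from one level to another? For what comes, energies are given in electronic energy at B3LYP-D3(BJ)/def2-SVP in the gas phase, unless something else is named, and a barrier is counted from the reactant at its lowest located minimum.

Take the shifts before the barriers themselves. Keep the functional and change the basis set. In electronic energy in the gas phase, the change from B3LYP-D3(BJ)/def2-SVP to B3LYP-D3(BJ)/6-31G(d)//B3LYP-D3(BJ)/def2-SVP lowers the barrier, counted from the reactant at its lowest located minimum, by 3.4 kcal/mol. Now keep the original basis set and change the functional. In electronic energy in the gas phase, the change from B3LYP-D3(BJ)/def2-SVP to ωB97X-D/def2-SVP//B3LYP-D3(BJ)/def2-SVP moves the barrier, counted from the reactant at its lowest located minimum, by 0.9 kcal/mol, which counts as about the same. Hold that second functional and change the basis set. In electronic energy in the gas phase, the change from B3LYP-D3(BJ)/def2-SVP to ωB97X-D/6-311+G(d,p)//B3LYP-D3(BJ)/def2-SVP lowers the barrier, counted from the reactant at its lowest located minimum, by 3.6 kcal/mol. The remaining level has a third functional and a basis set of its own. In electronic energy in the gas phase, the change from B3LYP-D3(BJ)/def2-SVP to M06-2X/def2-TZVP//B3LYP-D3(BJ)/def2-SVP lowers the barrier, counted from the reactant at its lowest located minimum, by 4.5 kcal/mol.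

Now the barriers, in that same order. The geometry's own level carries a barrier in electronic energy above the reactant at its lowest located minimum at B3LYP-D3(BJ)/def2-SVP in the gas phase that comes to 43.8 kcal/mol. The change of basis set leaves a barrier in electronic energy above the reactant at its lowest located minimum at B3LYP-D3(BJ)/6-31G(d)//B3LYP-D3(BJ)/def2-SVP in the gas phase that comes to 40.4 kcal/mol. With the second functional on the original basis set, the calculation has a barrier in electronic energy above the reactant at its lowest located minimum at ωB97X-D/def2-SVP//B3LYP-D3(BJ)/def2-SVP in the gas phase that comes to 44.7 kcal/mol. That functional on its other basis set has a barrier in electronic energy above the reactant at its lowest located minimum at ωB97X-D/6-311+G(d,p)//B3LYP-D3(BJ)/def2-SVP in the gas phase that comes to 40.2 kcal/mol. The level with the third functional has a barrier in electronic energy above the reactant at its lowest located minimum at M06-2X/def2-TZVP//B3LYP-D3(BJ)/def2-SVP in the gas phase that comes to 39.3 kcal/mol.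

What about the two ends of the step, the isocyanide and the nitrile? The geometry's own level gives a reaction energy of -20.0 kcal/mol in electronic energy between the separate, relaxed molecules of the two sides at B3LYP-D3(BJ)/def2-SVP in the gas phase. The change of basis set leaves a reaction energy of -21.9 kcal/mol in electronic energy between the separate, relaxed molecules of the two sides at B3LYP-D3(BJ)/6-31G(d)//B3LYP-D3(BJ)/def2-SVP in the gas phase. The second functional on the original basis set has a reaction energy of -19.9 kcal/mol in electronic energy between the separate, relaxed molecules of the two sides at ωB97X-D/def2-SVP//B3LYP-D3(BJ)/def2-SVP in the gas phase. On its other basis set, that functional has a reaction energy of -21.5 kcal/mol in electronic energy between the separate, relaxed molecules of the two sides at ωB97X-D/6-311+G(d,p)//B3LYP-D3(BJ)/def2-SVP in the gas phase. The third functional has a reaction energy of -20.2 kcal/mol in electronic energy between the separate, relaxed molecules of the two sides at M06-2X/def2-TZVP//B3LYP-D3(BJ)/def2-SVP in the gas phase.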